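`C[Si](C)(C)[N:9]=[N+:8]=[N-:1].COCC[C:6]#[CH:2]>>COCC[c:6]1[n:9]([Si](C)(C)C)[n:8][n:1][cH:2]1`

`C[Si](C)(C)[N:9]=[N+:8]=[N-:1].c1cc(C[C:6]#[CH:2])co1>>C[Si](C)(C)[n:9]1[n:8][n:1][cH:2][c:6]1Cc1ccoc1`

Taken from left to right as drawn, each of the two reactions is a 1,3-dipolar cycloaddition of an azide to an alkyne.

The single change between the two structures is one group: the methoxymethyl member carries a methoxymethyl group at the place where the 3-furyl member carries a 3-furyl group. On the left-hand side of each reaction stand two molecules: trimethylsilyl azide, a chain of N9, N8 and N1 with the silicon on N9, and a terminal alkyne, whose triple bond joins C6 to C2, with hydrogen on C2. On the right-hand side stands one molecule, built on a ring of five atoms: N9, N8, N1, C2 and C6. Two bonds are new there: N9-C6 forms, and N1-C2 forms. No atoms bonded on the left are parted on the right, yet three features of the left-hand drawing are gone: the triple bond between C6 and C2, the two cumulated double bonds of the azide chain, and the formal charges on N8 and N1. The changed group bonds to neither C6 nor C2. On the left-hand side, a methylene carbon stands next to C6 and carries the group, which lies one atom removed from C6. On the right-hand side, the ring's C6 bears that same methylene, and the group has the same place on it.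

Both reaction energies are defined alike: the difference between the separate, relaxed molecules of the two sides, with the left-hand side subtracted; lower means further towards the negative; at 1.0 kcal/mol or less apart, two reaction energies are too close to call; only the level changes; the reaction energies stay electronic and in the gas phase; the four numbers rest on the structures optimised at B3LYP-D3(BJ)/def2-SVP. At B3LYP/def2-SVP the methoxymethyl member shows a reaction energy of -60.1 kcal/mol, the 3-furyl member one of -58.4 kcal/mol, so that the methoxymethyl member lies 1.7 kcal/mol lower. For the reaction energy at B3LYP-D3(BJ)/def2-SVP the calculation returns -69.9 kcal/mol for the methoxymethyl member and -69.3 kcal/mol for the 3-furyl member; with a difference of 0.6 kcal/mol no lower member is named. Run the 3-furyl member's reaction forwards and the methoxymethyl member's backwards, on paper: the energy of that exchange is the 3-furyl member's reaction energy less the methoxymethyl member's. The methoxymethyl member's reaction energy shifts by -9.8 kcal/mol between B3LYP/def2-SVP and B3LYP-D3(BJ)/def2-SVP; the 3-furyl member's shifts by -10.9 kcal/mol: the difference goes from +1.7 kcal/mol to +0.6 kcal/mol, a change of 1.1 kcal/mol. Within the class (697 counted pairs from 504 reactions), the median shift of a reaction energy is 6.4 kcal/mol in size, the median change of a difference 0.5 kcal/mol; eight in ten differences change by 1.0 kcal/mol or less; ranking is possible at B3LYP/def2-SVP for 446 pairs: at B3LYP-D3(BJ)/def2-SVP the ranking comes out the same in 388, opposite in 4, too close to call in 54; the pairs counted for the class include this pair. For a pair of the class that was not counted, the difference at B3LYP-D3(BJ)/def2-SVP can be put equal to the one at B3LYP/def2-SVP, a rule that is off by 1.0 kcal/mol or less eight times out of ten; the lower member stays the lower in 388 of 446 pairs that can be ranked; a difference changes by 0.5 kcal/mol in the median, a reaction energy on its own shifts by 6.4 kcal/mol: at least twice as much; whether either level is right in itself, these counts do not say. This pair's own difference changes by 1.1 kcal/mol between the two settings, outside the rule's 1.0 kcal/mol; at B3LYP/def2-SVP the lower reaction energy belongs to the methoxymethyl member; at B3LYP-D3(BJ)/def2-SVP the call is too close.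

How often such an estimate holds was counted on some computed cases of the class; for further cases it may hold less often.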